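Start with the drawing, and with the groups on and next to the reacting atoms: `CC(=O)[N-:2][N+:6](C)=[CH2:9].C1CC1[C:3]#[CH:5]>>CC(=O)[N:2]1[N:6](C)[CH2:9][C:3](C2CC2)=[CH:5]1`. As drawn, from left to right, this step is a 1,3-dipolar cycloaddition of an azomethine imine to an alkyne. What do you see at the reacting atoms of the first molecule, `CC(=O)[N-:2][N+:6](C)=[CH2:9]`? N2 carries the formal negative charge and an acetyl group. Its neighbour N6 carries the formal positive charge and a methyl group, and a double bond joins N6 to C9, a methylene end with two hydrogens. And the second molecule, `C1CC1[C:3]#[CH:5]`? A triple bond joins C3 to C5. C3 bears a cyclopropyl group, and C5 is the terminal carbon, with one hydrogen. Now turn to the other side, `CC(=O)[N:2]1[N:6](C)[CH2:9][C:3](C2CC2)=[CH:5]1`. You find one molecule with a five-membered ring, and neither of its nitrogens carries a formal charge. Which atoms make up that ring? Going round it, you meet N2, N6, C9, C3 and C5. Which end of the triple bond meets which end of the first molecule? C9-C3 forms at the cyclopropyl-bearing carbon, and N2-C5 forms at the terminal carbon, and these are the two new bonds. Is any bond gone? None breaks outright: C9-N6 drops to a single bond, and C3-C5 drops to a double bond. The class is one in which two molecules become one; for both reaction energies the reactant side's energy is taken off the product side's: a difference between the separate, relaxed molecules of the two sides; a single level serves throughout, B3LYP-D3(BJ)/def2-SVP in the gas phase, for geometries and harmonic frequencies too; each species counts as an ideal gas at 1 atm, 298.15 K. A correction of +17.8 kcal/mol leads from this step's reaction energy of -64.0 kcal/mol in electronic energy to -46.2 kcal/mol in free energy. The entropy term alone comes to +14.4 kcal/mol: the product is one molecule where two moved and turned freely, and that motion is now vibration; zero-point energy and thermal enthalpy make up the other +3.4 kcal/mol of the correction. Taking every class together, over 22,021 computed steps in which two molecules become one, none larger than 28 non-hydrogen atoms, the median of the corrections is +18.1 kcal/mol and four in five fall between +16.1 kcal/mol and +19.7 kcal/mol; where no class is known, add 18.1 kcal/mol to the electronic reaction energy and keep a margin of 2.0 kcal/mol. That count is mostly of cycloadditions, though, and a whole class of any kind can lie outside its margin, often at about 15 kcal/mol. Set apart as this class, 137 counted steps show a median correction of +18.1 kcal/mol, with +16.6 kcal/mol to +19.4 kcal/mol for four in five; this step's own correction lies inside that range. On a further step of the class the estimate of the reaction energy in free energy is its electronic reaction energy plus 18.1 kcal/mol, give or take 1.5 kcal/mol, that range's farthest reach from its median; the margins told here describe the correction's spread, not the reaction energy's accuracy. For this step the coarser estimate is -45.9 kcal/mol, the computed value -46.2 kcal/mol: 0.3 kcal/mol away, inside the coarser rule's margin of 2.0 kcal/mol. With the class known, -64.0 kcal/mol plus 18.1 kcal/mol comes to -45.9 kcal/mol, which leaves 0.3 kcal/mol to the computed -46.2 kcal/mol, inside the class's margin of 1.5 kcal/mol; here the two rules come equally near.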